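`[CH2:4]=[N+:1]=[N-:2].COC(=O)C[C:6]#[CH:9]`

C4-C9 and N2-C6 have to be made, and no bond has to be broken outright, in `[CH2:4]=[N+:1]=[N-:2].COC(=O)C[C:6]#[CH:9]>>COC(=O)C[C:6]1=[CH:9][CH2:4][N:1]=[N:2]1`. The step drawn here, read from left to right, is a 1,3-dipolar cycloaddition of a diazo compound to an alkyne. Take nothing on trust, then, and read the drawing atom by atom. In `[CH2:4]=[N+:1]=[N-:2]` the chain runs C4, N1, N2: C4 is a methylene carbon, N1 carries the formal positive charge and N2 the formal negative charge. In `COC(=O)C[C:6]#[CH:9]` C6 and C9 are the two carbons of the triple bond; C9 is the terminal one and carries a hydrogen, while C6 carries a methylene group and, through it, the ester group. C4 must reach C9, and N2 must reach C6. The drawn product `COC(=O)C[C:6]1=[CH:9][CH2:4][N:1]=[N:2]1` has a ring of five atoms, and the walk around it goes C6, C9, C4, N1, N2 and back to C6.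

The drawn bonds inside that ring deserve a second look. C4-N1 is double on the left and drops to a single bond on the right. C9-C6 is triple on the left and double on the right. N1-N2 is drawn double on both sides. The ester group stands outside the ring, on the methylene group at C6.

A drawing gives neither a height nor a place on the path, so the terms of the numbers come next. Unless the sentence names something else, read every energy as electronic energy at B3LYP-D3(BJ)/def2-SVP in the gas phase and every barrier as measured from the complex of the two partners. Charges are IAO charges and bond orders are Wiberg bond orders in the IAO basis.

Where does the transition state lie? The transition state comes at 29% of the stretch of the path in which the bonds change. And where do the atoms stand at that point: how far is C4 from C9, and N2 from C6? 29% into the stretch of the path in which the bonds change, the electronic energy at B3LYP-D3(BJ)/def2-SVP in the gas phase stands at 19.2 kcal/mol above the complex of the two partners; C4-C9 is 2.23 Å long (bond order 0.32), N2-C6 is 2.39 Å long (0.23). How high is the climb to it? The calculation gives a 19.2 kcal/mol barrier in electronic energy above the complex of the two partners at B3LYP-D3(BJ)/def2-SVP in the gas phase. Beside it stands a 20.5 kcal/mol barrier in electronic energy above the complex of the two partners at ωB97M-V/def2-TZVP//B3LYP-D3(BJ)/def2-SVP in the gas phase. How far along its change in bond order does that structure stand? At the transition state the two forming bonds stand, on average, at 26% of their change in bond order; under 40% counts as early and over 60% as late, so it is early; the per cent of the stretch measures something else, the place on the way. The path has a single stage.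

Now turn to the atoms of the new ring, C4 and C9 on one side, N2 and C6 on the other. Are C4-C9 and N2-C6 bonds yet, by length and bond order? 96% into the stretch of the path in which the bonds change, the electronic energy at B3LYP-D3(BJ)/def2-SVP in the gas phase stands at 37.6 kcal/mol below the complex of the two partners; C4-C9 is 1.52 Å long (bond order 1.01), N2-C6 is 1.61 Å long (0.95). Take care: the point at 96% of that stretch is not the path's end: its energy stands 12.4 kcal/mol above the minimum at the product end of the path. The step comes out with a reaction energy of -50.0 kcal/mol in electronic energy between the minima at the two ends of the path at B3LYP-D3(BJ)/def2-SVP in the gas phase.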